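`C[C:4]([CH3:7])=[C:9](C)[CH-:1][N+:2]#[C:10]C#N>>C[C:4](=[CH2:7])/[C:9](C)=[CH:1]\[N:2]=[CH:10]\C#N`

`C[C:4]([CH3:7])=[C:9](C)[CH-:1][N+:2]#[C:10]c1ccc(C#N)cc1>>C[C:4](=[CH2:7])/[C:9](C)=[CH:1]\[N:2]=[CH:10]\c1ccc(C#N)cc1`

The two reactions shown share their class: either one, taken from left to right as drawn, is a [1,6] shift of hydrogen from a methyl group, cis to the dipole on the far carbon of the vinyl group, to the nitrile carbon of a C-vinyl nitrile ylide, giving a 2-azatriene.

Same in both reactions: a six-atom chain, C7, C4, C9, C1, N2, C10, with H7 at one end on the left-hand side and at the other end on the right-hand side. Left-hand side of the cyano member and of the 4-cyanophenyl member: the ylide, with C7 as a methyl carbon on C4, a negative formal charge on C1, a positive one on N2, and a nitrogen-carbon triple bond ending at C10. Right-hand side: the product, with C7 as a terminal methylene carbon and no formal charges.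

Bond changes, identical for both members: H7-C10 forms and H7-C7 breaks. C7-C4 rises to a double bond, C9-C1 rises to a double bond, and C4-C9 drops to a single bond. The nitrogen-carbon triple bond of the left-hand side is a double bond on the right-hand side.

The one changed group stands on C10: a cyano group in the cyano member, a 4-cyanophenyl group in the 4-cyanophenyl member. On both sides it is bonded directly to C10, an atom whose bonds change, at the end of the chain opposite C7. On the left-hand side, C10 carries the group and the triple bond; on the right-hand side, the group, H7 and the double bond. In the cyano member, the cyano carbon itself is the atom bonded to C10. In the 4-cyanophenyl member, a ring carbon is bonded to C10, and the cyano group stands further off, para to that bond.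

The same structures, those optimised in the gas phase, are used in both media; reaction energies are ranked with their signs, the more negative being the lower, and not ranked at 1.0 kcal/mol or less apart; right-hand side less left-hand side, taken between the reactant and the product, each at its lowest located minimum: that is either member's reaction energy; only the medium changes; the reaction energies stay electronic and at B3LYP-D3(BJ)/def2-SVP.

In the gas phase, -20.3 kcal/mol is computed as the reaction energy of the cyano member, -25.9 kcal/mol as that of the 4-cyanophenyl member, so that the 4-cyanophenyl member lies 5.6 kcal/mol lower.

The reaction energies in a conductor-like polarizable continuum model of acetonitrile are -19.7 kcal/mol (the cyano member) and -24.9 kcal/mol (the 4-cyanophenyl member), so that the 4-cyanophenyl member lies 5.2 kcal/mol lower.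

On paper, the 4-cyanophenyl member's reaction forwards and the cyano member's backwards add up to an exchange, whose energy is the 4-cyanophenyl member's reaction energy less the cyano member's.

Putting the conductor-like model of acetonitrile in place of the gas phase shifts the cyano member's reaction energy by +0.6 kcal/mol and the 4-cyanophenyl member's by +1.0 kcal/mol; that takes the difference from -5.6 kcal/mol to -5.2 kcal/mol: a change of 0.4 kcal/mol.

From 113 reactions of this class 123 pairs were formed and counted: 0.3 kcal/mol is the median size of a difference's change, 0.3 kcal/mol that of a reaction energy's shift; in eight pairs out of ten the change is 0.7 kcal/mol or less; for the 88 pairs that can be ranked in the gas phase, the ranking in the conductor-like model of acetonitrile is the same in 78, reversed in none and too close to call in 10; the pairs counted for the class include this pair.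

On a further pair from this class, no correction is applied: the difference in the gas phase is taken over in the conductor-like model of acetonitrile, and eight times out of ten that misses by 0.7 kcal/mol or less; the ranking is kept in 78 of 88 ranked pairs; here the difference is no steadier than a single reaction energy, whose median shift is 0.3 kcal/mol against 0.3 kcal/mol; the 0.7 kcal/mol reflects how the differences scatter, not how accurate the continuum model is.

For this pair the rule is off by 0.4 kcal/mol, a miss within the 0.7 kcal/mol that covers eight pairs in ten; and the 4-cyanophenyl member keeps the lower reaction energy from the gas phase to the conductor-like model of acetonitrile.

How often such an estimate holds was counted on some computed cases of the class; for further cases it may hold less often.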